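Which way round does the silylated alkyne add to this nitrone, and how high is the barrier for each orientation?

Let us begin with what the drawings tell us, before any energy comes in. One partner is `C=CC[N+:6](=[CH2:8])[O-:2]`. Its O2 carries the formal negative charge and has N6 as its one neighbour. N6 carries the formal positive charge and the allyl group, and C8 is a plain methylene end, doubly bonded to N6. The other partner is `C[Si](C)(C)[C:3]#[CH:5]`. Here C3 bears the trimethylsilyl group, C5 bears a hydrogen, and a triple bond joins the two.

The reacting ends of the nitrone are therefore C8 and O2, and each needs an alkyne carbon. That gives a fork with exactly two branches. On the substituted carbon at oxygen path, drawn as `C=CC[N+:6](=[CH2:8])[O-:2].C[Si](C)(C)[C:3]#[CH:5]>>C=CC[N:6]1[CH2:8][CH:5]=[C:3]([Si](C)(C)C)[O:2]1`, C8-C5 forms and O2-C3 forms, which leaves C3 on oxygen in `C=CCN1CC=C([Si](C)(C)C)O1`. On the substituted carbon at carbon path, drawn as `C=CC[N+:6](=[CH2:8])[O-:2].C[Si](C)(C)[C:3]#[CH:5]>>C=CC[N:6]1[CH2:8][C:3]([Si](C)(C)C)=[CH:5][O:2]1`, C8-C3 forms and O2-C5 forms, which leaves C3 on C8 in `C=CC[N:6]1[CH2:8][C:3]([Si](C)(C)C)=[CH:5][O:2]1`. Each product holds a five-membered ring, and the allyl group is drawn unchanged on both sides. On both branches C8-N6 drops to a single bond, and the triple bond of the alkyne becomes a double bond.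

What would one expect from these drawings alone? The forecaster reasoned that the terminal carbon C5 would carry the larger alkyne coefficient. It reasoned that O2 would then bond to C3 and C8 to C5. The forecaster argued that C3 on C8 would force the large silyl group close to the groups around nitrogen. It thought that the same group beside O2 would have no neighbours. The forecaster expected that the substituted carbon at oxygen path would have the lower barrier.

Now the energies: unless something else is named, barriers are counted from the separated molecules and given in electronic energy, in the gas phase, at ωB97M-V/def2-TZVP//B3LYP-D3(BJ)/def2-SVP. The blind forecast that the substituted carbon at oxygen path would have the lower barrier does not hold: the barrier in electronic energy above the separated molecules at ωB97M-V/def2-TZVP//B3LYP-D3(BJ)/def2-SVP in the gas phase on the substituted carbon at oxygen path, 11.0 kcal/mol, and that on the substituted carbon at carbon path, 10.0 kcal/mol, are about the same.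

Setting the two side by side, the barrier in electronic energy above the separated molecules at ωB97M-V/def2-TZVP//B3LYP-D3(BJ)/def2-SVP in the gas phase of the substituted carbon at carbon path and that of the substituted carbon at oxygen path lie 1.0 kcal/mol apart, which counts as about the same. The substituted carbon at carbon path and the substituted carbon at oxygen path lie too close to name a winner.

So let us look inside the two transition states, where the reacting atoms form a ring of five atoms on each path. A word on the yardstick: by bond order is meant the Wiberg bond order in the IAO basis, at B3LYP-D3(BJ)/def2-SVP.

Follow C3 onto oxygen: C8-C5 has made 42% of its change in bond order at the transition state of the substituted carbon at oxygen path, while O2-C3 has made 25% of its change in bond order. At the transition state of the substituted carbon at oxygen path, C8-C5 is further along than O2-C3.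

Now follow C3 onto carbon: C8-C3 has made 33% of its change in bond order at the transition state of the substituted carbon at carbon path, while O2-C5 has made 32% of its change in bond order. At the transition state of the substituted carbon at carbon path, C8-C3 and O2-C5 are about equally far along.

Now set the two saddle points next to each other: the mean share of their change in bond order that the two forming bonds have made at the transition state of the substituted carbon at oxygen path, 33%, and that at the transition state of the substituted carbon at carbon path, 32%, are about the same. A further measure asks how evenly the two forming bonds share the work, and here the synchronicity at the transition state of the substituted carbon at oxygen path, 0.74, is smaller than that at the transition state of the substituted carbon at carbon path, 0.99. As for the position along the reaction coordinate, the transition state is early in both paths.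

What about the two ring products at the far end? The reaction energy in electronic energy between the separate, relaxed molecules of the two sides at ωB97M-V/def2-TZVP//B3LYP-D3(BJ)/def2-SVP in the gas phase on the substituted carbon at carbon path, -46.4 kcal/mol, is lower than that on the substituted carbon at oxygen path, -44.9 kcal/mol.

Finally, look at the two barriers once more, this time at the level of the geometries: the barrier in electronic energy above the separated molecules at B3LYP-D3(BJ)/def2-SVP in the gas phase on the substituted carbon at oxygen path, 4.2 kcal/mol, and that on the substituted carbon at carbon path, 5.1 kcal/mol, are about the same.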